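`c1csc([C:9]#[CH:5])c1.C[S:1][OH:3]`

I start at the alkyne. C5 is the terminal carbon and carries one hydrogen. C9 is the inner carbon and carries the thiophene ring, attached at the ring carbon next to the ring sulfur. The thiophene ring has five atoms. Now the partner. S1 carries a methyl group and O3, and O3 carries H3.

I write the step down as drawn: `c1csc([C:9]#[CH:5])c1.C[S:1][OH:3]>>C[S@:1]([C:9](c1cccs1)=[CH2:5])=[O:3]`.

As drawn, from left to right, this step is a syn addition of a sulfenic acid to an alkyne over five centres, giving the vinyl sulfoxide.

I count the changes. C5-H3 forms. C9-S1 forms. O3-H3 breaks. So two bonds form and one breaks. C5-C9 is drawn triple on the left and double on the right, and S1-O3 is drawn single on the left and double on the right. On the right, C9 carries both the sulfur group and the thiophene ring, and C5 is a methylene end.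

Now the climb to the saddle point. How high is it? Which way does each kind of energy move the number, and how far? Where does the step end?

Before I quote anything, I pin down the convention: the level is ωB97M-V/def2-TZVP//B3LYP-D3(BJ)/def2-SVP in the gas phase, the energies are given in electronic energy and a barrier is counted from the separated molecules, unless something else is named. For this saddle point, the calculation gives a barrier that comes to 12.1 kcal/mol in electronic energy above the separated molecules at ωB97M-V/def2-TZVP//B3LYP-D3(BJ)/def2-SVP in the gas phase. That is my reference. I keep the same saddle point and the same two molecules, and I change one thing at a time.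

The next term is the energy that a molecule's vibrations keep even in their lowest state. With that term, I write down a barrier that comes to 10.6 kcal/mol in electronic energy with zero-point energy above the separated molecules at ωB97M-V/def2-TZVP//B3LYP-D3(BJ)/def2-SVP in the gas phase.

Enthalpy is the next kind. Here I note a barrier that comes to 10.0 kcal/mol in enthalpy above the separated molecules at ωB97M-V/def2-TZVP//B3LYP-D3(BJ)/def2-SVP in the gas phase.

Now free energy. I begin with the harmonic treatment and find a barrier that comes to 22.5 kcal/mol in free energy (harmonic, 1 atm) above the separated molecules at ωB97M-V/def2-TZVP//B3LYP-D3(BJ)/def2-SVP in the gas phase.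

Next I switch the treatment of the low modes. That step brings me to a barrier that comes to 23.4 kcal/mol in free energy (low modes after Grimme, 1 atm) above the separated molecules at ωB97M-V/def2-TZVP//B3LYP-D3(BJ)/def2-SVP in the gas phase.

The standard state is the last thing to switch. The harmonic treatment then gives a barrier that comes to 20.6 kcal/mol in free energy (harmonic, 1 M) above the separated molecules at ωB97M-V/def2-TZVP//B3LYP-D3(BJ)/def2-SVP in the gas phase. The Grimme treatment gives a barrier that comes to 21.5 kcal/mol in free energy (low modes after Grimme, 1 M) above the separated molecules at ωB97M-V/def2-TZVP//B3LYP-D3(BJ)/def2-SVP in the gas phase.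

All of these describe one saddle point. Now I turn to where the step leads.

I note a -18.3 kcal/mol reaction energy in electronic energy between the minima at the two ends of the path at B3LYP-D3(BJ)/def2-SVP in the gas phase.

I note a -25.5 kcal/mol reaction energy in electronic energy between the minima at the two ends of the path at ωB97M-V/def2-TZVP//B3LYP-D3(BJ)/def2-SVP in the gas phase.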